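You have the reaction in front of you, and you begin with the groups on and next to its reacting atoms: `CCCC(=O)[N:1]=[S@:2](C)[CH2:4][C:5](C)=[CH2:3]>>CCCC(=O)[N:1]([CH2:3][C:5](C)=[CH2:4])[S:2]C`. As drawn, from left to right, this step is a [2,3] rearrangement of an allyl sulfilimine to an N-allyl sulfenamide.

What sits on N1 in the reactant? A butanoyl group, joined through its carbonyl carbon, and a double bond to S2. And on S2? Three neighbours: N1, a methyl group and the methylene carbon C4. Next to C4 stands C5, which bears a methyl group and a double bond to the methylene end C3. S2 is drawn with a defined configuration, which makes it a stereocentre of the reactant.

Now look at the other side. What is the product? A sulfenamide in which N1 has three neighbours: the carbonyl carbon, S2 and C3. S2 has two neighbours there, N1 and its methyl group, and the product has no stereocentre.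

Which bonds differ between the two drawings? C3-N1 is the new bond, and C4-S2 is lost. C3-C5 drops to a single bond, and C5-C4 rises to a double bond, which makes C4 the methylene end in the product. The nitrogen-sulfur bond is drawn double on the reactant side and single on the product side.

Reaction energies are differences between the reactant and the product, each at its lowest located minimum; one set of geometries, optimised at B3LYP-D3(BJ)/def2-SVP, serves both levels; all energies are electronic energies in the gas phase. This step's reaction energy reads -22.4 kcal/mol at M06-2X/def2-TZVP and -21.4 kcal/mol at ωB97M-V/def2-TZVP; that is a shift of +1.0 kcal/mol. Within the class, over 70 counted steps, the shift has a median of +1.2 kcal/mol, eight of ten from +0.4 kcal/mol to +1.8 kcal/mol; among those counted, this step lies inside that span. As to a further step of the class, its reaction energy at M06-2X/def2-TZVP plus 1.2 kcal/mol stands for the one at ωB97M-V/def2-TZVP, usually to within 0.8 kcal/mol, as far as that span reaches from the median; the margin is on the shift between the two levels alone, not on how accurate either level is; in this class the margin exceeds half of the median shift (0.8 kcal/mol against 1.2 kcal/mol): eight of ten counted steps shift the same way, by anything from +0.4 kcal/mol to +1.8 kcal/mol, so the rule gives the direction rather than the size. For this step the rule yields -22.4 kcal/mol plus 1.2 kcal/mol, that is -21.2 kcal/mol; the calculation at ωB97M-V/def2-TZVP has -21.4 kcal/mol; the difference, 0.2 kcal/mol, is inside the margin; if the 1.2 kcal/mol is left out, the gap comes to 1.0 kcal/mol.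

How often such an estimate holds was counted on some computed cases of the class; for further cases it may hold less often.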